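`COC(=O)[C:7]1=[C:8](Cl)[C@@H:6]2CC[C@H:2]1[C:5]2=[O:3]`

A methyl ester sits on C7 and a chlorine on C8, and these two carbons share the ring double bond that stands next to the reacting bridgehead carbons in `COC(=O)[C:7]1=[C:8](Cl)[C@@H:6]2CC[C@H:2]1[C:5]2=[O:3]>>COC(=O)[C:7]1=[CH:2]CC[CH:6]=[C:8]1Cl.[C-:5]#[O+:3]`. The step drawn here, read from left to right, is a cheletropic loss of carbon monoxide from a cyclic ketone to a diene.

The reactant `COC(=O)[C:7]1=[C:8](Cl)[C@@H:6]2CC[C@H:2]1[C:5]2=[O:3]` is a bridged bicyclic ketone. Its bridgeheads are C2 and C6, and each carries one hydrogen. Three bridges join them: the carbonyl carbon C5 alone, with O3 on it; the alkene pair C7 and C8; and a chain of two methylene groups with no substituents. C2 is bonded to C7, the carbon with the ester, and C6 is bonded to C8, the carbon with the chlorine. C5 has no substituent beyond O3, C2 and C6.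

Two bonds break: C6-C5 and C2-C5. These are the links that hold the carbonyl bridge to the rest of the molecule. C5 and O3 leave as a separate molecule, `[C-:5]#[O+:3]`, which is drawn with a triple bond between carbon and oxygen, a formal negative charge on C5 and a formal positive charge on O3. In the remaining ring, C6-C8 rises to a double bond, C7-C2 rises to a double bond, and C8-C7 drops to a single bond. The diene `COC(=O)[C:7]1=[CH:2]CC[CH:6]=[C:8]1Cl` is a six-membered ring whose new double bonds each end at a former bridgehead, now bearing one hydrogen and no link to C5, while the ester stays on C7 and the chlorine on C8.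

The geometries come from B3LYP-D3(BJ)/def2-SVP; the barriers, electronic energies in the gas phase, count from the reactant at its lowest located minimum. From B3LYP-D3(BJ)/def2-SVP to ωB97M-V/def2-TZVP this step's barrier goes from 35.3 kcal/mol to 38.1 kcal/mol: by +2.8 kcal/mol. For that change the class's median is +2.5 kcal/mol over 378 steps computed alike; eight of ten lie between +1.2 kcal/mol and +3.4 kcal/mol; this step lies inside that span. The barrier at B3LYP-D3(BJ)/def2-SVP with the class's median added came within 1.3 kcal/mol of the barrier at ωB97M-V/def2-TZVP in eight of ten or more of these steps: allow for as much on a next step of the class. On this step itself 35.3 kcal/mol with the median added gives 37.8 kcal/mol, 0.3 kcal/mol from the 38.1 kcal/mol at ωB97M-V/def2-TZVP: within that allowance.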